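`C=[C:3]=[CH:9]C/[C:2](C)=[CH:6]/O`

The ring of atoms in which the bonds change is C2, C9, C3 and C6, four atoms at the saddle point of this step: `C=[C:3]=[CH:9]C/[C:2](C)=[CH:6]/O>>C=[C:3]1[CH:9]2C[C:2]2(C)[CH:6]1O`. In this step, as in every member of its class, two carbon-carbon bonds form and two carbon-carbon double bonds become single bonds; the members are steps that start from one molecule, all from a public data set and recomputed here. Membership goes by the changing bonds and by which of them share an atom, not by what else the molecule bears; the largest member has 9 non-hydrogen atoms.

The reactant is an open carbon chain with two unsaturated ends. One end is an allene: a terminal methylene carbon is doubly bonded to C3, and C3 is doubly bonded to C9, which bears one hydrogen. The other end is an enol: C2 carries a methyl group and is doubly bonded to C6, and C6 bears one hydrogen and the hydroxyl group. One methylene carbon links C9 to C2. In this step C2-C9 forms and C6-C3 forms. C2-C6 drops to a single bond, and C9-C3 drops to a single bond. The product is a bicyclic alcohol: a three-membered ring of C2, C9 and the linking methylene shares the new C2-C9 bond with a cyclobutane ring closed by the new C6-C3 bond. C2 is a ring-fusion carbon with the methyl group, C9 is the other ring-fusion carbon with its hydrogen, C6 is a ring carbon with the hydroxyl group, and C3 is a ring carbon with an exocyclic double bond to the terminal methylene.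

The two barriers are taken from the minimum at the reactant end of the path; one level serves throughout, B3LYP-D3(BJ)/def2-SVP in the gas phase, for geometries and harmonic frequencies too; in this class one molecule passes through the saddle point. The zero-point energy is the vibrational energy left at absolute zero; the saddle point's share less the starting point's is added to the electronic barrier. This step's barrier is 38.1 kcal/mol in electronic energy and 37.2 kcal/mol with zero-point energy: a correction of -0.9 kcal/mol. 45 steps of the class are counted: their median correction is -1.7 kcal/mol, and four of five run from -2.5 kcal/mol to -0.2 kcal/mol; this step's correction lies inside that range. Taking 1.7 kcal/mol off the electronic barrier of each of these steps gave the one with zero-point energy to within 1.5 kcal/mol in at least four cases in five: the margin to keep. Here: 36.4 kcal/mol with the median correction, 37.2 kcal/mol by the calculation: 0.8 kcal/mol apart, inside the margin.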